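If this oxygen-bridged bicycle falls apart, what comes off, and how high is the barrier on each way out?

Good question, and we can begin with the drawing alone, `FC(F)(F)[C:5]1=[C:9](C(F)(F)F)[C@:1]2(C3OCCO3)O[C@H:4]1[CH:3]=[CH:8]2`, before any energy comes in. Look at the two bridgeheads. C1 carries a dioxolane ring, joined through the ring carbon that sits between its two oxygens, and C4 carries a hydrogen. One oxygen atom links C1 and C4, and it stays with them on both routes. Two further two-carbon bridges span the same bridgeheads. One runs from C4 through C5 and C9 to C1, with a double bond between C5 and C9 and a trifluoromethyl group on each of those carbons. Let us call it the substituted bridge. The other runs from C4 through C3 and C8 to C1, with a double bond between C3 and C8 and a hydrogen on each. Let us call it the bare bridge.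

Either bridge can leave as an alkyne, and what stays behind is a furan. That is the fork. On one path the substituted bridge leaves: C1-C9 and C4-C5 break, C8-C3 drops to a single bond, C1-C8 and C3-C4 rise to double bonds, and C5-C9 rises to a triple bond. The products are `FC(F)(F)[C:5]#[C:9]C(F)(F)F` and the furan `[cH:3]1[cH:4]o[c:1](C2OCCO2)[cH:8]1`, which keeps the dioxolane ring. On the other path the bare bridge leaves: C1-C8 and C4-C3 break, C9-C5 drops to a single bond, C1-C9 and C5-C4 rise to double bonds, and C3-C8 rises to a triple bond. That gives acetylene, `C#C`, and the furan `FC(F)(F)c1coc(C2OCCO2)c1C(F)(F)F`, which keeps both trifluoromethyl groups and the dioxolane ring.

The forecaster reasoned that the trifluoromethyl groups would make the leaving alkyne a strong electron-poor partner for an electron-rich furan. It reasoned that a donor-acceptor interaction between that pair should stabilise the transition state. The forecaster judged that the acetylene route would pair an unactivated two-carbon unit with a furan made electron-poor by its own two trifluoromethyl groups. In the forecaster's view neither partner would help the other there. The forecaster expected that the path losing the substituted bridge would have the lower barrier by a clear margin.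

What follows is electronic energy at ωB97M-V/def2-TZVP on geometries from B3LYP-D3(BJ)/def2-SVP in the gas phase wherever nothing else is named, with each barrier counted from the reactant at its lowest located minimum. The blind forecast that the loss of more substituted bridge path would have the lower barrier holds: the barrier in electronic energy above the reactant at its lowest located minimum at ωB97M-V/def2-TZVP//B3LYP-D3(BJ)/def2-SVP in the gas phase on the loss of more substituted bridge path, 39.9 kcal/mol, is lower than that on the loss of less substituted bridge path, 41.9 kcal/mol. On the margin between the paths, the blind forecast of 6.0 kcal/mol for the gap by which the loss of more substituted bridge path would lie below the other, both barriers taken in electronic energy above the reactant at its lowest located minimum at ωB97M-V/def2-TZVP//B3LYP-D3(BJ)/def2-SVP in the gas phase, came out 4.0 kcal/mol too large.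

Side by side, the barrier in electronic energy above the reactant at its lowest located minimum at ωB97M-V/def2-TZVP//B3LYP-D3(BJ)/def2-SVP in the gas phase of the loss of more substituted bridge path lies 2.0 kcal/mol below that of the loss of less substituted bridge path. In the calculation, the loss of more substituted bridge path is favoured over the loss of less substituted bridge path, of the paths computed.

Now let us see what the two transition states look like. One convention comes in here, for the talk of bond progress and charges: bond orders are Wiberg bond orders in the IAO basis and charges are IAO charges, at B3LYP-D3(BJ)/def2-SVP. Take the path that sheds the substituted bridge, and look at the two bonds that break there: C4-C5 at the transition state of the loss of more substituted bridge path, 2.14 Å, is shorter than C1-C9, 2.25 Å. In terms of progress, C1-C9 and C4-C5 are about equally far along at the transition state of the loss of more substituted bridge path, and the transition state of the loss of more substituted bridge path is late.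

Now the bare bridge, where the same question goes to its own two breaking bonds: C1-C8 at the transition state of the loss of less substituted bridge path, 2.14 Å, and C4-C3, 2.14 Å, are about the same. Here C1-C8 and C4-C3 are about equally far along at the transition state of the loss of less substituted bridge path, and the transition state of the loss of less substituted bridge path is central.

Next, the charges. At the bridgeheads, the two paths are about the same in the charge on C1 and the charge on C4, all at the transition state. The carbons of the substituted bridge carry -0.09 e on C5 at the transition state of the loss of more substituted bridge path and -0.10 e on C9. The carbons of the bare bridge carry -0.21 e on C3 at the transition state of the loss of less substituted bridge path and -0.19 e on C8.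

Now consider each equation as a whole, once the fragments have separated: the reaction energy in electronic energy between the separate, relaxed molecules of the two sides at ωB97M-V/def2-TZVP//B3LYP-D3(BJ)/def2-SVP in the gas phase on the loss of more substituted bridge path, 27.3 kcal/mol, is higher than that on the loss of less substituted bridge path, 17.6 kcal/mol.

One further pair of barriers remains: the barrier in electronic energy above the reactant at its lowest located minimum at B3LYP-D3(BJ)/def2-SVP in the gas phase on the loss of less substituted bridge path, 37.1 kcal/mol, is higher than that on the loss of more substituted bridge path, 34.3 kcal/mol.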